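Let us put on the board what the forecaster could see, and what not. It could see the two reactants, `C[C:2](C)=[CH2:8]` and `CN(O)[C:4](=[O:7])[OH:1]`, the one product `CN(O)[C:4]([O:7][C:2](C)(C)[CH3:8])=[O:1]`, and the list of bonds that change. It could see no length, no bond order and no energy from the calculation.

We read the drawings ourselves. H1 sits on O1 in the acid, and in the product it sits on C8, the methylene carbon of the alkene. O1-H1 breaks and C8-H1 forms. C2, the alkene carbon with the two methyl groups, has a new bond to O7 in the product, so C2-O7 forms. C2-C8 drops to a single bond. Within the acid group the two oxygens swap their parts: C4-O7 drops to a single bond and C4-O1 rises to a double bond. The reacting atoms O1, H1, C8, C2, O7 and C4 form a ring of six atoms at the transition state.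

Now the forecast. The forecaster reasoned that the two methyl groups make C2 the carbon that best tolerates positive charge. It expected a transition state with charge separation, a partly protonated alkene beside a carboxylate-like fragment. The forecaster thought that the methyl groups would stabilise the one side and that delocalisation over both oxygens would stabilise the other. The forecaster judged that the nitrogen on C4 would help O7 as a nucleophile and would weaken the acid, and that these two effects should roughly cancel. Even so, it expected a high barrier, since the forecaster thought a neutral acid adding to an alkene with no outside proton shuttle would demand a large reorganisation of electrons through a cyclic arrangement. On the geometry, the forecaster expected the proton transfer to be well advanced, with O1-H1 stretched and C8-H1 still long. It expected C2-O7 to remain quite long. The forecaster reasoned that advanced proton motion weighed against a slower carbon-oxygen bond should give a central transition state.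

The RGD1 data set reports no path followed from this saddle point at a DFT level; it assigned the saddle point to this reaction with a trained classifier. The saddle point and the energies are the set's: electronic energies at B3LYP-D3/TZVP in the gas phase, each side as the set optimised it, each molecule on its own. Ours, at B3LYP-D3(BJ)/def2-SVP on the set's geometries, are the bond orders (Wiberg, IAO basis) and the IAO charges.

We take the hydrogen's two bonds one at a time. The optimised saddle point has C8-H1 at 1.24 Å at the transition state, and the forecast of 1.45 Å for C8-H1 is 0.21 Å longer than the calculated value. On the oxygen side of H1 we find O1-H1 at 1.42 Å. The forecast of 1.25 Å for O1-H1 is 0.17 Å shorter than the calculated value. The third contact of the ring is the carbon-oxygen one, and the geometry shows C2-O7 at 2.29 Å.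

Lengths are one view of the picture at the saddle point; the bond orders are another. For the hydrogen, C8-H1 stands at 58% of its change in bond order, and O1-H1 stands at 66% of its change in bond order. For the new bond at the tertiary carbon, C2-O7 stands at 22% of its change in bond order. Setting the two forming bonds side by side: the bond order of C2-O7 at the transition state, 0.19, is smaller than that of C8-H1, 0.56. The bonds that only change order come with a C2-C8 bond order of 1.31 at the transition state, and within the acid group with a C4-O1 bond order of 1.31 and a C4-O7 bond order of 1.42. As one figure for the spread among the bonds we have a synchronicity of 0.73 at the transition state. Averaging over the ring's made and broken bonds, the three forming and breaking bonds have made 49% of their change in bond order on average at the transition state. That brings us to where the saddle point sits between the two sides: the blind forecast that the transition state would be central holds: the saddle point is central.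

The energies come at the end of the board. From reactants to product the calculation has a -16.7 kcal/mol reaction energy. For the way back there is a reverse barrier of 36.2 kcal/mol above the product. In the forward direction we write down a 19.5 kcal/mol barrier above the separate reactants, and the blind forecast of 34.0 kcal/mol for the barrier lies 14.5 kcal/mol over the calculated value.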